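Which bonds break and which change in the step `CS[C:10]1=[CH:9][C@@H:6]2[C:4](=O)[O:5][C@H:2]1[C:8](Cl)=[CH:7]2>>O=[C:4]=[O:5].CS[c:10]1[cH:2][c:8](Cl)[cH:7][cH:6][cH:9]1`, and where does this step stand in its class?

C6-C4 and C2-O5 have to break, and no bond has to be made between atoms that are apart in the reactant. The step drawn here, read from left to right, is a retro-Diels-Alder loss of carbon dioxide from the bicyclic adduct of a 2-pyrone and an alkyne. In the reactant, C2 and C6 are the two bridgeheads, each carrying one hydrogen. Three bridges of two atoms join them: C10 and C9, C8 and C7, and O5 and C4, with C4 the carbonyl carbon of a lactone. Each of the three rings of the bicycle has six atoms. C10 carries the methylthio group and is double-bonded to C9; C8 carries the chlorine and is double-bonded to C7. The product side has two molecules. One is carbon dioxide, made of C4, its carbonyl oxygen and O5, and O5-C4 rises to a double bond. The other is a benzene ring built from the two bridgeheads and the four carbons of the two carbon bridges, with the chlorine and the methylthio group in a meta relation across C2. In that ring, C6-C7, C6-C9, C2-C8 and C2-C10 gain double-bond character, and C7-C8 and C9-C10, double in the reactant, are ring bonds of the benzene ring.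

The energies are electronic, in the gas phase; reaction energies are differences between the separate, relaxed molecules of the two sides; both levels are run on one set of geometries, from B3LYP-D3(BJ)/def2-SVP. From B3LYP-D3(BJ)/def2-SVP to ωB97M-V/def2-TZVP this step's reaction energy goes from -48.8 kcal/mol to -44.9 kcal/mol; that is a shift of +3.9 kcal/mol. For this class (367 counted steps), the shift has a median of +3.6 kcal/mol, eight of ten from +3.0 kcal/mol to +4.4 kcal/mol; this step is among those counted and lies inside that span. As to a further step of the class, its reaction energy at B3LYP-D3(BJ)/def2-SVP plus 3.6 kcal/mol stands for the one at ωB97M-V/def2-TZVP, give or take 0.8 kcal/mol, as far as that span reaches from the median; such a margin covers the move from one level to the other and says nothing of the error left at the second. Applied to this step, the rule turns -48.8 kcal/mol into -45.2 kcal/mol (plus 3.6 kcal/mol); the calculation at ωB97M-V/def2-TZVP has -44.9 kcal/mol, 0.3 kcal/mol away, inside the margin.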